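What can be read off the two structures before any number is asked for? The hydrogen member is `[H]/N=[CH:1]/[CH2:6][CH:3]=[O:5]` and the 2-hydroxypropan-2-yl member is `[H]/N=[CH:1]/[CH2:6][C:3](C(C)(C)O)=[O:5]`. In both, C1 bears the imine nitrogen and is bonded to the methylene carbon C6. C6 is bonded to the carbonyl carbon C3, and C3 carries O5. In the products, `[H]/N=[CH:1]/[O:5][CH:3]=[CH2:6]` and `[H]/N=[CH:1]/[O:5][C:3](C(C)(C)O)=[CH2:6]`, C1 sits on O5. Between the two drawings C1-O5 forms and C1-C6 breaks. C3-C6 rises to a double bond. C3-O5 drops to a single bond. The reacting atoms form a ring of four atoms at the transition state.

Where does the one change sit? It sits on C3, an atom that gains and loses no bond but is bonded to both C6 and O5. In one member C3 bears a hydrogen atom. In the other it bears a tertiary carbon with two methyl groups and a hydroxyl group.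

What would one make of that without a calculation? The forecaster pictured the fragment from C6 to O5 as taking up negative charge while C1 would turn somewhat cationic. The forecaster reasoned that an alkyl group on C3 should stabilise the developing double bond and with it the transition state. It thought that the hydroxyl hydrogen could reach the imine nitrogen in the compact transition state and would help there beyond what it does in the reactant. The forecaster argued that the hydroxyl oxygen would pull electron density and should ease the negative charge on the fragment. The forecaster expected the 2-hydroxypropan-2-yl member to have the lower barrier.

A word on conventions has to come before any energy: energies are given in electronic energy at B3LYP-D3/TZVP in the gas phase, unless something else is named, and a barrier is counted from the reactant as the data set optimised it on its own. The energies are the RGD1 data set's own, at B3LYP-D3/TZVP; the set assigned each saddle point to its reaction with a trained classifier and reports no path followed from any of them at a DFT level; bond orders and charges are ours, at B3LYP-D3(BJ)/def2-SVP on the data set's geometries. On which member has which barrier, the blind forecast that the 2-hydroxypropan-2-yl member would have the lower barrier does not hold: the barrier in electronic energy at B3LYP-D3/TZVP in the gas phase (above the reactant as the data set optimised it on its own) for the 2-hydroxypropan-2-yl member, 69.2 kcal/mol, is higher than that for the hydrogen member, 66.4 kcal/mol. As for the size of the difference, the blind forecast of 2.0 kcal/mol for the gap by which the 2-hydroxypropan-2-yl member would lie below the other, both barriers taken in electronic energy at B3LYP-D3/TZVP in the gas phase (above the reactant as the data set optimised it on its own), came out 4.8 kcal/mol too large. Set from one member to the other, the barrier in electronic energy at B3LYP-D3/TZVP in the gas phase (above the reactant as the data set optimised it on its own) of the 2-hydroxypropan-2-yl member lies 2.8 kcal/mol above that of the hydrogen member.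

What has to be known next is what each transition state looks like. The group stands next to O5. The new bond is the one to ask about: C1-O5 at the transition state of the 2-hydroxypropan-2-yl member, 1.75 Å, is shorter than that bond at the transition state of the hydrogen member, 1.81 Å. The group also stands next to C6, and for the breaking bond C1-C6 at the transition state of the 2-hydroxypropan-2-yl member, 2.04 Å, is shorter than C6-C1 at the transition state of the hydrogen member, 2.09 Å. Where does each saddle point stand between its two sides? By the computed geometries, the transition state is central in both members.

Do the charges tell the members apart? For what a charge means here, charges are IAO charges and bond orders are Wiberg bond orders in the IAO basis, at B3LYP-D3(BJ)/def2-SVP on the data set's geometries. On the reacting atoms, the two members are about the same in the charge on C1, the charge on C6 and the charge on O5, all at the transition state. What about the energy of the product side? There the reaction energy in electronic energy at B3LYP-D3/TZVP in the gas phase (between the molecules of the two sides, each as the data set optimised it on its own) for the hydrogen member, 7.3 kcal/mol, is lower than that for the 2-hydroxypropan-2-yl member, 12.5 kcal/mol.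

Which C1-O5 distance goes with the lower barrier in this pair? In this pair the lower barrier in electronic energy at B3LYP-D3/TZVP in the gas phase goes with the longer C1-O5 distance at the transition state.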